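What could the forecaster see, and what could it not? It could see the structures, the bonds that change, the level and the medium; it could see no number of the calculation. The step as drawn is `OC/[CH:1]=[CH:9]\[O:4][CH2:3][CH:6]=[CH2:5]>>OC[C@@H:1]([CH2:5][CH:6]=[CH2:3])[CH:9]=[O:4]`. As drawn, from left to right, this step is a Claisen-type [3,3]-sigmatropic rearrangement of an allyl vinyl or allyl aryl ether, sulfide or amine.

What do the structures themselves settle? The reactant carries a hydroxymethyl group on C1, and C1 is double-bonded to C9. C9 is joined to O4, O4 to C3 and C3 to C6, and C6 is double-bonded to C5. C1-C5 forms and O4-C3 breaks. C9-O4 rises to a double bond and C3-C6 rises to a double bond, while C1-C9 drops to a single bond and C6-C5 drops to a single bond. At the transition state the reacting atoms form a ring of six atoms, and its shape is a boat: they lie roughly as in the boat form of cyclohexane, not as in its chair form. The drawing settles no height and no length at the saddle point, and these have to be reasoned out.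

The forecaster reasoned that a boat should cost more than a chair. It reasoned that the hydroxymethyl group on C1 would neither strongly speed nor strongly slow the step. The forecaster concluded that the barrier should be a chair value plus that penalty. The forecaster pictured a transition state with O4-C3 already stretched and C1-C5 still long. It assumed that a boat should lengthen both distances slightly. The forecaster reasoned that a carbon-oxygen double bond replaces a carbon-carbon double bond, so the step should release energy. It concluded that the transition state should therefore lie on the reactant side of the midpoint and be early.

How high, then, is the climb? The level is M06-2X/def2-TZVP//B3LYP-D3(BJ)/def2-SVP in the gas phase and the energies are given in electronic energy, unless something else is named; a barrier is counted from the reactant at its lowest located minimum. For this boat path the calculation gives a barrier in electronic energy above the reactant at its lowest located minimum at M06-2X/def2-TZVP//B3LYP-D3(BJ)/def2-SVP in the gas phase that comes to 36.0 kcal/mol. The blind forecast of 34.0 kcal/mol for the barrier in electronic energy above the reactant at its lowest located minimum at M06-2X/def2-TZVP//B3LYP-D3(BJ)/def2-SVP in the gas phase lies 2.0 kcal/mol under the calculated value and counts as a hit. What separates the two sides in energy? The step comes with a reaction energy of -17.3 kcal/mol in electronic energy between the separate, relaxed molecules of the two sides at M06-2X/def2-TZVP//B3LYP-D3(BJ)/def2-SVP in the gas phase.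

That leaves the geometry of the saddle point, beginning with the bond that forms. The new bond comes to C1-C5 measuring 1.55 Å at the product end of the path, and the saddle point has C1-C5 measuring 2.55 Å at the transition state. The forecast of 2.30 Å for C1-C5 is 0.25 Å shorter than the calculated value. What of the bond that breaks? It starts from O4-C3 measuring 1.42 Å at the reactant end of the path, and the optimised structure of the saddle point has O4-C3 measuring 2.06 Å at the transition state. The forecast of 1.95 Å for O4-C3 is 0.11 Å shorter than the calculated value and counts as a hit.

A second measure is needed beside the lengths: the bond orders are of Wiberg's kind, in the IAO basis and the charges are IAO charges, at B3LYP-D3(BJ)/def2-SVP. Around C9 the saddle point carries a C9-O4 bond order of 1.38 at the transition state and a C1-C9 bond order of 1.51. Around C6 it carries a C3-C6 bond order of 1.42 and a C6-C5 bond order of 1.57. Does charge shift on the atoms of the breaking bond? For the oxygen the calculation sets O4 with a charge of -0.34 e at the reactant end of the path beside O4 with a charge of -0.44 e at the transition state. For its partner it sets C3 with a charge of -0.04 e at the reactant end of the path beside C3 with a charge of -0.14 e at the transition state.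

How far have the two drawn bonds come? The saddle point has a C1-C5 bond order of 0.23 and an O4-C3 bond order of 0.35. C1-C5 has made 24% of its change in bond order, and O4-C3 has made 63% of its change in bond order. The two forming and breaking bonds have made 44% of their change in bond order on average, with a synchronicity of 0.55 at the transition state. Along the path C1-C5 lags behind O4-C3. Where, then, does the saddle point stand on the path? The blind forecast that the transition state would be early does not hold: the saddle point is central.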